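The first thought on seeing these two molecules is of a ring closing: `C1CC1[N+:2](=[CH2:4])[O-:9].CC(=O)OCC[C:6]#[CH:8]>>CC(=O)OCC[C:6]1=[CH:8][O:9][N:2](C2CC2)[CH2:4]1`. The forecaster reasoned that both new bonds should form in a single transition state. As drawn, from left to right, this step is a 1,3-dipolar cycloaddition of a nitrone to an alkyne. Partner A is `[CH2:4]=[N+:2]([O-:9])C1CC1`, which bears N2, C4 and O9, and partner B is `[CH:8]#[C:6]CCOC(C)=O`, which bears C6 and C8.

Read the drawing as a chemist would. N2 carries the cyclopropyl group and a formal plus charge, O9 carries a formal minus charge, and C4 is the methylene end of the carbon-nitrogen double bond. In partner B, C8 is the alkyne end that bears hydrogen, while C6 bears the chain, and the ester group sits two methylenes away from C6. The C4-C6 bond forms and the O9-C8 bond forms. C4-N2 drops to a single bond, and the triple bond between C6 and C8 is drawn as a double bond in the product. The product has a five-membered ring made of C4, C6, C8, O9 and N2.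

The forecaster judged the alkyne essentially unactivated. It reasoned that an ester two methylenes away could exert only a mild inductive pull. The forecaster expected no strong electronic help with the barrier. It thought the alkyne would react sluggishly because its linear shape would have to bend in the transition state. The forecaster judged that the cyclopropyl group would change little. It concluded that the barrier would be typical of an unactivated nitrone and alkyne.

The forecaster then turned to the distances. It reasoned that C4-C6 would be the stronger bond and would run ahead at the transition state. It expected O9-C8 to stay longer there, since oxygen should bond to carbon more weakly and the nitrone oxygen should be the less reactive end. The forecaster expected a strongly exothermic step. It concluded that the transition state would be early, with both partners still far from product geometry.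

The calculation locates a saddle point with a single imaginary frequency of 444i cm-1. Of the stretching of the two forming bonds in the imaginary mode, C4-C6 makes up 66%, and of the stretching of the two forming bonds in the imaginary mode, O9-C8 makes up 34%. Along the path the bonds change in one stage.

Take the carbon-carbon contact. The optimised structure has C4-C6 at 2.12 Å at the transition state. The forecast of 2.20 Å for C4-C6 came out 0.08 Å too long, which counts as a hit. The carbon-oxygen contact measures O9-C8 at 2.10 Å. The forecast of 2.32 Å for O9-C8 came out 0.22 Å too long. In the finished ring the computed structure has C4-C6 at 1.51 Å at the product end of the path and O9-C8 at 1.36 Å.

Distances are one measure of progress, and electrons are another. Charges are IAO charges and bond orders are Wiberg bond orders in the IAO basis, at B3LYP-D3(BJ)/def2-SVP. The bond order of C4-C6 at the transition state, 0.38, and that of O9-C8, 0.34, are about the same. The bonds already present in the partners carry a bond order of 1.37 for C4-N2 at the transition state, a bond order of 2.46 for C6-C8 and a bond order of 1.22 for N2-O9. C4-C6 stands at 38% of its change in bond order, and O9-C8 stands at 31% of its change in bond order. On average the two forming bonds stand at 35% of their change in bond order, and the calculation adds a synchronicity of 0.90 at the transition state. The blind forecast that the transition state would be early holds: the saddle point is early. Between the two molecules, partner A has given up 0.03 e of charge at the transition state, and partner B has taken up 0.03 e of charge at the transition state.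

Now the energies. Unless something else is named, barriers are counted from the separated molecules and given in enthalpy, in the gas phase, at ωB97M-V/def2-TZVP//B3LYP-D3(BJ)/def2-SVP. The whole step comes to a -47.3 kcal/mol reaction energy at ωB97M-V/def2-TZVP//B3LYP-D3(BJ)/def2-SVP in the gas phase, in enthalpy, between the separate, relaxed molecules of the two sides. The climb to the saddle point comes out as a barrier of 14.8 kcal/mol at ωB97M-V/def2-TZVP//B3LYP-D3(BJ)/def2-SVP in the gas phase, in enthalpy, above the separated molecules. The blind forecast of 17.0 kcal/mol for the barrier in enthalpy above the separated molecules at ωB97M-V/def2-TZVP//B3LYP-D3(BJ)/def2-SVP in the gas phase came out 2.2 kcal/mol too high.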